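`CC(C)/[N:9]=[CH:3]/[O:7][C:5](C)=O>>CC(C)[N:9]([C:5](C)=O)[CH:3]=[O:7]`

`C/[N:9]=[CH:3]/[O:7][C:5](C)=O>>C[N:9]([CH:3]=[O:7])[C:5](C)=O`

Each of the two reactions drawn here, read from left to right, is a Mumm rearrangement.

The group on N9 is the single change between the two structures: the isopropyl member carries an isopropyl group there, the methyl member a methyl group. Each reactant is an open chain. C3 carries one hydrogen, a double bond to N9 and a single bond to O7, and O7 bears an acetyl group whose carbonyl carbon is C5. In both reactions the N9-C5 bond forms and the O7-C5 bond breaks, which carries the acetyl group from oxygen to nitrogen. C3-O7 rises to a double bond and C3-N9 drops to a single bond. The varied group stands directly on N9, an atom that gains a bond, and its own bonds stay as drawn. Each product is an imide in which N9 bears the acetyl group, a formyl group made up of C3 and O7, and the isopropyl or methyl group of its member.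

A gap is called only where it is larger than 1.0 kcal/mol; no structure is optimised anew for either level: the geometries are those of B3LYP-D3(BJ)/def2-SVP; the kind of energy and the medium stay the same throughout: electronic energy, in the gas phase; a barrier means, for both members, the height above the reactant at its lowest located minimum.

At B3LYP/def2-SVP, the isopropyl member has a barrier of 25.6 kcal/mol and the methyl member one of 20.8 kcal/mol; between the two lies a gap of 4.8 kcal/mol, the methyl member being the lower.

For the isopropyl member the barrier at B3LYP-D3(BJ)/def2-SVP is 23.5 kcal/mol, for the methyl member it is 19.7 kcal/mol: the two lie 3.8 kcal/mol apart, and the methyl member has the lower barrier.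

The barriers move by -2.1 kcal/mol for the isopropyl member and by -1.1 kcal/mol for the methyl member between B3LYP/def2-SVP and B3LYP-D3(BJ)/def2-SVP; taken as the methyl member's barrier less the isopropyl member's, the gap is -4.8 kcal/mol at B3LYP/def2-SVP and -3.8 kcal/mol at B3LYP-D3(BJ)/def2-SVP, a move of 1.0 kcal/mol.

With 136 pairs of 109 reactions of this class counted, the same change of level moves a barrier by 1.3 kcal/mol in the median and a pair's gap by 0.6 kcal/mol, sizes without sign; eight of ten gaps move by 1.4 kcal/mol or less; of the 92 pairs whose gap is called at B3LYP/def2-SVP, the order is kept at B3LYP-D3(BJ)/def2-SVP by 67, turned round by none and too close to call for 25; this pair is among those counted.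

Turning to a further pair of the class, take the gap at B3LYP/def2-SVP as the estimate of the gap at B3LYP-D3(BJ)/def2-SVP, usually to within 1.4 kcal/mol; the barriers themselves move at least twice as far: 1.3 kcal/mol in the median against 0.6 kcal/mol; none of these numbers says how accurate either level is.

The gap of this pair moves by 1.0 kcal/mol, which lies within the 1.4 kcal/mol of eight in ten; the pair's order holds: the methyl member has the lower barrier at B3LYP/def2-SVP and at B3LYP-D3(BJ)/def2-SVP.

How often such an estimate holds was counted on some computed cases of the class; for further cases it may hold less often.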